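Note to self, the reaction as drawn: `CCC[C:9](COC)=[O+:7][BH3-:1]>>CCC[C@H:9](COC)[O:7][BH2:1]`. Groups on the reacting atoms: C9 carries a straight propyl chain and a methoxymethyl group, and it is double-bonded to O7. In the methoxymethyl group a methylene carbon joins C9 to the ether oxygen, which carries a methyl, so that oxygen stands two bonds away from C9. The molecule has two oxygens, O7 and this ether oxygen, and O7 is the reacting one. O7 is bonded to C9 and B1 and wears the formal plus charge. B1 holds three hydrogens, H1 and two unlabelled ones, and wears the formal minus charge. The left-hand species is a ketone with a borane unit bound at its oxygen, and both species are open chains.

The step drawn here, read from left to right, is a hydride shift from boron to carbon in the Lewis adduct of a borane and a carbonyl compound.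

Now the bookkeeping, atom by atom. One bond forms and one breaks: H1-C9 forms and B1-H1 breaks. H1 starts on boron and finishes on carbon. C9-O7 drops to a single bond. B1-O7 is drawn single on both sides of the arrow. The two unnamed hydrogens stay on B1, and the propyl chain and the methoxymethyl group stay on C9. The two sides hold the same atoms, so this is one molecule rearranging, with nothing joining or leaving.

The product, `[BH2:1][O:7][C@H:9](CCC)COC`, carries no formal charges. O7 links C9 and B1 through two single bonds, and B1 keeps two hydrogens. In the reactant C9 has three neighbours; in the product it has four different groups on it: H1, O7, the propyl chain and the methoxymethyl group. The product is drawn with one defined configuration at that centre.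

The path was followed from the saddle point down to both ends. The two bonds to watch along it are the ones that carry H1. How far have H1-C9 and B1-H1 come at the saddle point, and where does that put this step among its like?

At B3LYP-D3(BJ)/def2-SVP in the gas phase: electronic energies, counted from the minimum at the reactant end of the path; a bond's progress is the share made of its change in Wiberg bond order between the path's two ends. The step has a barrier of 15.8 kcal/mol and a reaction energy of -32.4 kcal/mol. The saddle point in numbers: H1-C9 2.12 Å (bond order 0.05) and B1-H1 1.24 Å (bond order 0.90). On the mean the two forming and breaking bonds have come 5% of their way at the saddle point; the 85 steps of its class computed alike show a median of 10%, eight of ten between 4% and 14%: this step lies at the lower edge of that span, within a point of its end. Halved at the median of their reaction energies, -37.5 kcal/mol, these steps show a median of 12% at the saddle points of the more downhill half and of 10% in the other half: 2 points apart, the more downhill half the further along, but step by step the tie is weak (a correlation of -0.16 between reaction energy and progress; short of -0.50): in this class the two halves do not part clearly; this step is of the less downhill half. Beside two other classes computed alike, from the most downhill on, each with its median reaction energy and the median of how far the bonds have come at its saddle points: this step's class, 85 steps: -37.5 kcal/mol, 10%; a loss of carbon dioxide from a beta-lactone ([2+2] cycloreversion to an alkene), 167 steps: -14.9 kcal/mol, 59%; a retro-hetero-Diels-Alder loss of carbon dioxide from a 3,6-dihydro-2-pyranone to a diene, 482 steps: -0.4 kcal/mol, 53%. A next step of this step's class has 6 points to allow for around the class's median: eight of ten or more of its steps keep within that.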